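Which bonds change in the step `[CH2:4]=[S+:5][O-:3].C[C:6](C)=[CH:7]c1ncco1>>C[C:6]1(C)[CH2:4][S:5][O:3][C@@H:7]1c1ncco1`, and how high is its barrier?

The ring of atoms in which the bonds change has five members at the saddle point: C4, S5, O3, C7 and C6. Three of these atoms come from `[CH2:4]=[S+:5][O-:3]`, a chain of the methylene carbon C4, the sulfur S5 and the oxygen O3. As drawn, C4 is doubly bonded to S5, S5 bears a formal positive charge, and O3, singly bonded to S5, bears a formal negative charge. The other two atoms come from the alkene `C[C:6](C)=[CH:7]c1ncco1`. C6 is the alkene carbon with the two methyl groups, and C7 is the alkene carbon with one hydrogen and a five-membered ring that holds one nitrogen and one oxygen. That ring is attached through its carbon between the nitrogen and the oxygen. None of its bonds stands among those that change.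

The two ends of the chain meet the two ends of the alkene: C4 bonds to C6, and O3 bonds to C7. C4-C6 forms and O3-C7 forms in the same step. C4-S5 drops to a single bond, and C6-C7 drops to a single bond. The transition state is exo. The product is `C[C:6]1(C)[CH2:4][S:5][O:3][C@@H:7]1c1ncco1`, which carries no formal charges. Its saturated five-membered ring runs C6, C4, S5, O3, C7, with the sulfur and the oxygen as neighbours. C7 is its one stereocentre.

What does the barrier of this step amount to?

No structure was relaxed in a solvent: each number there rests on single points at the gas-phase geometries and is set against the gas phase; energies are electronic, at B3LYP-D3(BJ)/def2-SVP, the barrier counted from the complex of the two partners; 0.5 kcal/mol or less counts as about the same. The calculation finds a barrier of 17.2 kcal/mol in the gas phase for this step. C4 keeps both its hydrogens, and C7 keeps its one hydrogen. In the conductor-like model acetonitrile leaves the barrier unchanged to the tenth of a kcal/mol and toluene leaves it unchanged to the tenth of a kcal/mol: both count as about the same as in the gas phase. S5 stays bonded to C4 and to O3 in the product. In SMD acetonitrile lowers the barrier by 0.6 kcal/mol and toluene lowers it by 0.4 kcal/mol: the second counts as about the same as in the gas phase. The two methyl groups stay on C6. The two continuum models part most for acetonitrile: SMD gives a barrier 0.6 kcal/mol lower than the conductor-like model. By charge is meant the IAO charge. The labelled atoms are the methylene carbon C4, the sulfur S5 and the oxygen O3 of the chain and the alkene carbons C6 and C7, and at them C4-C6 and O3-C7 form while C4-S5 and C6-C7 drop to single bonds. Signs aside, the labelled atoms bear 0.46 e less charge at the transition state than at the reactant end of the path. Of every 100 steps computed alike whose labelled atoms bear over 0.10 e less charge, signs aside, at the transition state, acetonitrile in the conductor-like model lowers the barrier in 31, leaves it about the same in 35 and raises it in 34: this step is one of the 35 with about the same barrier; in SMD acetonitrile lowers this step's barrier. With the geometries unchanged, a better level, ωB97M-V/def2-TZVP, gives this step a gas-phase barrier of 26.6 kcal/mol.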